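Which bonds have to be made and broken here? Read them off `COC(=O)[CH-:2][S@+:4](C)[CH2:5][C:9](Br)=[CH2:6]>>COC(=O)[C@@H:2]([CH2:6][C:9](Br)=[CH2:5])[S:4]C`. As drawn, from left to right, this step is a [2,3]-sigmatropic rearrangement of an allylic sulfonium or ammonium ylide. From the two sides as drawn, C6-C2 forms and C5-S4 breaks: one new carbon-carbon bond, and one carbon-sulfur bond lost. Are those the only changes? No: C9-C5 rises to a double bond and C6-C9 drops to a single bond.

What do you have on the left? It is one molecule, an ylide, with a formal positive charge on S4 and a formal negative charge on the neighbouring C2. S4 bears three carbon groups: C2, a methyl group and the methylene C5. It is drawn as a stereocentre, with a defined configuration. C2 bears one hydrogen and the methyl ester group. C5 is bonded to C9, and C9 carries the bromine and a double bond to the terminal methylene C6.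

Now trace the reacting atoms in your mind. Where do they lie? They form an open chain of five atoms in the order C2, S4, C5, C9, C6. The two ends of that chain, C2 and C6, share no bond in the reactant, and the molecule as drawn contains no ring.

What is new on the right? The product is a neutral sulfide with no formal charges. C2 now bears four different groups, namely the hydrogen, the ester group, the sulfur and C6, and it is drawn as a stereocentre. S4 bears the methyl group and C2. The bromine sits on C9, whose double bond now runs to the terminal methylene C5.

B3LYP-D3(BJ)/def2-SVP, gas phase, for energies, geometries and harmonic frequencies alike; in this class one molecule passes through the saddle point, and both barriers count from the reactant at its lowest located minimum. Vibrations keep half a quantum each even at absolute zero: the zero-point energy; its change on the way to the saddle point goes into the barrier. A correction of -0.9 kcal/mol leads from 7.5 kcal/mol in electronic energy to 6.6 kcal/mol with zero-point energy. Four in five of 31 counted reactions of the class show a correction from -1.2 kcal/mol to -0.5 kcal/mol, median -0.8 kcal/mol. What to try on a further reaction of the class: take off 0.8 kcal/mol, allow a margin of 0.4 kcal/mol; at least four cases in five stayed inside that. What the median correction gives here, 6.7 kcal/mol, misses the computed 6.6 kcal/mol by 0.1 kcal/mol: inside the margin.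

How often such an estimate holds was counted on some computed cases of the class; for further cases it may hold less often.

B3LYP-D3(BJ)/def2-SVP puts this step's electronic barrier too low: on the same geometries ωB97M-V/def2-TZVP gives 16.1 kcal/mol.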